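Which bonds have to break and which have to be made in this reaction: `O=[C:3]1[CH2:9][C:4](Cl)=[C:6](c2ccccc2)[CH2:1][O:2]1>>O=[C:3]=[O:2].Cl[C:4](=[CH2:9])[C:6](c1ccccc1)=[CH2:1]`? Set the two sides against each other and you can write the list yourself. Start with the reactant, `O=[C:3]1[CH2:9][C:4](Cl)=[C:6](c2ccccc2)[CH2:1][O:2]1`. It is a six-membered ring of one oxygen, O2, and five carbons. Go round it with me: C3 carries the carbonyl oxygen, C9 is a methylene group, C4 carries the chlorine, C6 carries the phenyl group, C1 is another methylene group, and O2 links back to C3. The one carbon-carbon double bond of the ring joins C4 and C6. Now, what comes off? C3 leaves with O2 and the carbonyl oxygen, and those three atoms are `O=[C:3]=[O:2]`, carbon dioxide. What stays behind? The four carbons C9, C4, C6 and C1 are the chain of `[CH2:9]=[C:4](Cl)[C:6](=[CH2:1])c1ccccc1`, a diene whose two methylene ends are C9 and C1. So which bonds go? C9-C3 breaks, and C1-O2 breaks. Which bonds are new? You will find no pair of atoms bonded on the right that stood unbonded on the left. The rest is a change of order. C9-C4 rises to a double bond, and C6-C1 rises to a double bond. O2-C3 rises to a double bond as well. And C4-C6 drops to a single bond. Count them for yourself: two bonds break, three rise to double bonds, one drops to a single bond. That makes six changes, and the ring has six bonds, so every bond of the ring is on your list. And the substituents? The chlorine stays on C4, the phenyl group stays on C6, and the carbonyl double bond at C3 stays as drawn.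

No structure was relaxed in a solvent: each number there rests on single points at the gas-phase geometries and is set against the gas phase; energies are electronic, at B3LYP-D3(BJ)/def2-SVP, the barrier counted from the minimum at the reactant end of the path; 0.5 kcal/mol or less counts as about the same. The calculation finds a barrier of 40.3 kcal/mol in the gas phase for this step. In the conductor-like model acetonitrile lowers the barrier by 2.0 kcal/mol and toluene lowers it by 1.0 kcal/mol. In SMD acetonitrile lowers the barrier by 1.1 kcal/mol and toluene lowers it by 0.3 kcal/mol: the second counts as about the same as in the gas phase. For acetonitrile SMD leaves the barrier 0.9 kcal/mol above the conductor-like model's, the larger of the two gaps between the models. By charge is meant the IAO charge. The labelled atoms are the ring atoms as drawn, C1, O2, C3, C4, C6 and C9: at them C9-C3 and C1-O2 break, C9-C4, C6-C1 and O2-C3 rise to double bonds, and C4-C6 drops to a single bond. Signs aside, the labelled atoms bear 0.25 e more charge at the transition state than at the reactant end of the path. Take 100 steps computed alike whose labelled atoms bear over 0.10 e more charge, signs aside, at the transition state: acetonitrile in the conductor-like model lowers the barrier in 64 of them, leaves it about the same in 21 and raises it in 15; this step is among the 64 with the lower barrier; in SMD acetonitrile lowers this step's barrier.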